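I begin where the forecaster began, with nothing but the two drawings. The reactant is `CCCC(N)=O`, an open chain with an amide group on one side and a methyl group on the other. The product is `NC1(O)CCC1`, a ring of four carbons. With labels the step is `N[C:3](CC[CH3:6])=[O:1]>>N[C:3]1([OH:1])CC[CH2:6]1`. I read the changes off the drawings. C6-C3 forms and closes the ring. O1-H6 forms. C6-H6 breaks. The drawn double bond C3-O1 drops to a single bond.

Now the reasoning behind the forecast. The forecaster reasoned that the amide carbonyl is stabilised by its amino nitrogen, and that this stabilisation would be given up when the carbon turns tetrahedral. It reasoned that the breaking bond to hydrogen is a plain primary alkyl bond, with no neighbour that would weaken it. The forecaster thought that the small ring of the product would be costly, and that the transition state should carry much of that cost. The forecaster pictured a saturated carbon as a weak attacker and the amide carbon as a weak target. The forecaster concluded that all of this should make the climb very high. It reasoned further that the product should lie well above the reactant, so a late transition state was expected. To the forecaster, the bond from C6 to H6 should therefore be largely broken there, and the bond from O1 to H6 should be largely formed.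

I commit to that as the expectation and turn to the calculation.

The energies at B97-D3/def2-mSVP are electronic energies in the gas phase, each side as the set optimised it: the energies and the saddle point come from the data set of Grambow, Pattanaik and Green, which checked that the motion of the imaginary mode fits the bonds that change and reports no path followed down from the saddle point. Ours, at B3LYP-D3(BJ)/def2-SVP on the set's geometries, are the bond orders (Wiberg, IAO basis), the IAO charges and any energy named at that level.

I take the geometry before any energy. What do the three forming and breaking bonds look like at the saddle point? The calculation gives lengths of 2.47 Å for C6-C3 and 1.04 Å for O1-H6 and 1.84 Å for C6-H6 at the transition state. I need reference values for the two bonds to hydrogen. For the breaking one the calculation gives a C6-H6 distance of 1.10 Å in the reactant. For the forming one it gives an O1-H6 distance of 0.98 Å in the product. The ring bond has a C6-C3 distance of 1.56 Å.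

Next, the bond orders, taken as shares of change. On the ring closure: C6-C3 has made 29% of its change in bond order at the transition state. On the two bonds to hydrogen: O1-H6 has made 72% of its change in bond order, and C6-H6 has made 81% of its change in bond order. I set the ring bond against each of them. At the transition state, O1-H6 is further along than C6-C3. At the transition state, C6-C3 is less advanced than C6-H6. As an overall figure, on average the three forming and breaking bonds stand at 61% of their change in bond order at the transition state.

I glance at the charges on the carbon that gives up its hydrogen. The calculation gives a charge of -0.38 e on C6 in the reactant and a charge of -0.61 e on C6 at the transition state.

Now the energies. How high is the climb? The calculation gives a barrier above the reactant that comes to 84.9 kcal/mol. Where does the product stand? The calculation gives a reaction energy that comes to 41.1 kcal/mol. For the way back it gives a reverse barrier above the product that comes to 43.9 kcal/mol.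

I go through the items one at a time. On the barrier: the blind forecast of 78.0 kcal/mol for the barrier lies 6.9 kcal/mol under the calculated value. On the forming bond to hydrogen: the blind forecast of 1.12 Å for O1-H6 at the transition state is 0.08 Å longer than the calculated value and counts as a hit. On the breaking bond to hydrogen: the forecast of 1.48 Å for C6-H6 is 0.36 Å shorter than the calculated value. On the position of the saddle point: the blind forecast that the transition state would be late holds: the transition state is late.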